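What does the step `C[C:8](C)=[S+:7][O-:9].COC(=O)[C:4](SC)=[CH2:6]>>COC(=O)[C@@:4]1(SC)[O:9][S:7][C:8](C)(C)[CH2:6]1` make and unmake at its labelled atoms, and where does it stand in its class? On the left, one molecule has two methyl groups on C8 and a double bond from C8 to S7; S7 bears a formal positive charge, and its single bond leads to O9, which bears a formal negative charge. The other molecule is an alkene in which C6 is a terminal methylene, while C4 carries a methylthio group and a methoxycarbonyl group, an ester. As drawn, from left to right, this step is a 1,3-dipolar cycloaddition of a sulfine (a thiocarbonyl oxide) to an alkene. The right side holds one neutral molecule, a ring of five atoms in the sequence C4, O9, S7, C8, C6, and the formal charges on S7 and O9 are gone. Two bonds form, C8-C6 and O9-C4. C8-S7 drops to a single bond, and C6-C4 drops to a single bond. The drawing breaks no bond. In the product, C4 is a ring carbon bearing the methylthio group and the ester group, drawn with one defined configuration, and C8 is a ring carbon bearing the two methyl groups. Electronic energies in the gas phase are used throughout; by reaction energy is meant the difference between the separate, relaxed molecules of the two sides; both levels are run on one set of geometries, from B3LYP-D3(BJ)/def2-SVP. The reaction energy of this step is -39.4 kcal/mol at B3LYP-D3(BJ)/def2-SVP, -32.2 kcal/mol at ωB97M-V/def2-TZVP; the shift is +7.2 kcal/mol. Within the class, over 512 counted steps, the median shift is +8.1 kcal/mol, with eight of ten between +6.5 kcal/mol and +9.6 kcal/mol; among those counted, this step lies inside that span. For a further step in this class, the class's rule gives that step's reaction energy at ωB97M-V/def2-TZVP as the one at B3LYP-D3(BJ)/def2-SVP plus 8.1 kcal/mol, usually to within 1.6 kcal/mol, that span's farthest reach from its median; such a margin covers the move from one level to the other and says nothing of the error left at the second. This step by the rule: -39.4 kcal/mol plus 8.1 kcal/mol comes to -31.3 kcal/mol; the calculation at ωB97M-V/def2-TZVP has -32.2 kcal/mol, a gap of 0.9 kcal/mol, inside the margin.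

How often such an estimate holds was counted on some computed cases of the class; for further cases it may hold less often.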